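The bonds to deal with in `C[C@H]1C[C@]2(C1)[O:7][CH2:8]2>>C[C@H]1C[C@]2(C1)[O+:7]=[C-:8]2.[H][H]` are H8a-H8b, which has to be made, and C8-H8a and C8-H8b, which have to be broken. The steps of its class are taken from two public data sets and computed anew: those in which the same pattern of bonds between the same elements forms, breaks and changes in order. The reactant, `C[C@H]1C[C@]2([CH2:8][O:7]2)C1`, is a spiro epoxide. Its three-membered ring holds O7, C8 and one unlabelled carbon, and that unlabelled carbon is also a corner of a four-membered carbocycle, the one atom the two rings share. The shared carbon carries no hydrogen. Going round the four-membered ring from it, one meets a methylene, then a carbon bearing a methyl group and one hydrogen, then a second methylene. None of these carbons has a bond on the list of changes, and the drawing gives a defined configuration at the shared carbon and at the methyl-bearing carbon on both sides of the arrow. C8 is the methylene of the epoxide: it is bonded to O7, to the shared carbon, to H8a and to H8b. O7 has two bonds, to C8 and to the shared carbon, and is drawn with no charge. No further group sits on C8 or on O7. Both departing hydrogens come from C8, and no second molecule takes part. At the saddle point three of the four named atoms form a ring, and C8-O7 lies outside that ring. The products are dihydrogen, `[H][H]`, and `C[C@H]1C[C@]2([C-:8]=[O+:7]2)C1`, in which C8-O7 rises to a double bond within the three-membered ring; O7 now bears a formal positive charge, and C8 bears a formal negative charge and no hydrogen. Gas phase, electronic energies, barriers from the minimum at the reactant end of the path; the geometries come from B3LYP-D3(BJ)/def2-SVP. At B3LYP/def2-SVP this step's barrier is 92.4 kcal/mol, at B3LYP-D3(BJ)/def2-SVP 91.7 kcal/mol: a move by -0.7 kcal/mol. The 75 steps of its class computed alike show -0.7 kcal/mol in the median for that change, eight of ten between -0.9 kcal/mol and -0.5 kcal/mol: this step lies inside that span. What to allow for on a next step of this class computed alike: 0.2 kcal/mol around the barrier at B3LYP/def2-SVP with the class's median added, as in eight of ten or more of these steps. On this step itself 92.4 kcal/mol with the median added gives 91.7 kcal/mol, 0.0 kcal/mol from the 91.7 kcal/mol at B3LYP-D3(BJ)/def2-SVP: within that allowance; without the median added the miss is 0.7 kcal/mol; this step is itself among the 75 steps counted.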